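What sits on the reacting atoms? In `CC[C:7](C)=[N+:9]=[N-:6]` the carbon C7 carries a methyl group and an ethyl group, and it is bonded to N9, which is bonded to the terminal N6. In `FC[C:4]#[CH:3]` the alkyne carbon C4 carries a fluoromethyl group, and C3 carries a hydrogen. The step as drawn is `CC[C:7](C)=[N+:9]=[N-:6].FC[C:4]#[CH:3]>>CC[C@@:7]1(C)[N:9]=[N:6][CH:3]=[C:4]1CF`.

As drawn, from left to right, this step is a 1,3-dipolar cycloaddition of a diazo compound to an alkyne.

Which bonds must change? Two bonds form, C7-C4 and N6-C3, while C7-N9 drops to a single bond and C3-C4 drops from a triple to a double bond. The product `CC[C@@]1(C)N=NC=C1CF` holds a ring of five atoms.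

How hard should these bonds be to make? The forecaster reasoned that the fluoromethyl group would slightly lower the empty orbital of the alkyne. It expected the two alkyl groups on C7 to raise the barrier, since that carbon must bond to the substituted end of the alkyne. It reasoned that those groups would also lift the filled orbital of the diazo compound and partly compensate. Bending the linear alkyne should cost some energy as well.

How much energy should the closure release? The forecaster reasoned that one carbon-carbon pi bond and one nitrogen-nitrogen pi-like bond would give way to two sigma bonds. It judged that this gain would more than repay the new ring and the lost stabilisation of the diazo group. The step should therefore run clearly downhill.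

How high is the climb in the calculation? The setting, unless another is named: electronic energy, ωB97M-V/def2-TZVP//B3LYP-D3(BJ)/def2-SVP, the gas phase, with a barrier measured from the separated molecules. The calculation gives a barrier of 11.2 kcal/mol at ωB97M-V/def2-TZVP//B3LYP-D3(BJ)/def2-SVP in the gas phase, in electronic energy, above the separated molecules. The blind forecast of 14.0 kcal/mol for the barrier in electronic energy above the separated molecules at ωB97M-V/def2-TZVP//B3LYP-D3(BJ)/def2-SVP in the gas phase came out 2.8 kcal/mol too high.

From where is that climb counted? The separated molecules are one zero. The other is the complex of the two partners, the minimum at the reactant end of the path. There the calculation arrives at a barrier of 14.3 kcal/mol at ωB97M-V/def2-TZVP//B3LYP-D3(BJ)/def2-SVP in the gas phase, in electronic energy, above the complex of the two partners. Counted from the complex of the two partners the barrier in electronic energy at B3LYP-D3(BJ)/def2-SVP in the gas phase is 4.7 kcal/mol higher than counted from the separated molecules. One caution: in a basis of this size each partner borrows the other's basis functions once the two are close, which lowers the complex and the transition state by a few kcal/mol against the separated molecules (basis-set superposition).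

What do other levels make of the same saddle point? Level after level on the same structures (the saddle point and the minima on both sides, from B3LYP-D3(BJ)/def2-SVP), the barrier in electronic energy above the separated molecules in the gas phase reads 8.1 kcal/mol at B3LYP-D3(BJ)/def2-SVP, 9.9 kcal/mol at M06-2X/6-31G(d), 12.8 kcal/mol at ωB97X-D/def2-TZVP and 11.2 kcal/mol at ωB97M-V/def2-TZVP. Shifts against the level of the geometries come next. With B3LYP-D3(BJ)/def2-SVP as the reference, M06-2X/6-31G(d)//B3LYP-D3(BJ)/def2-SVP gives a barrier, counted from the separated molecules, that is 1.8 kcal/mol higher, in electronic energy in the gas phase. Likewise, with B3LYP-D3(BJ)/def2-SVP as the reference, ωB97X-D/def2-TZVP//B3LYP-D3(BJ)/def2-SVP gives a barrier, counted from the separated molecules, that is 4.7 kcal/mol higher, in electronic energy in the gas phase.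

Where does the step lead? The path shows a -53.7 kcal/mol reaction energy at B3LYP-D3(BJ)/def2-SVP in the gas phase, in electronic energy, between the minima at the two ends of the path. It closes with a -58.0 kcal/mol reaction energy at ωB97M-V/def2-TZVP//B3LYP-D3(BJ)/def2-SVP in the gas phase, in electronic energy, between the minima at the two ends of the path. The two sides stand at a -62.3 kcal/mol reaction energy at ωB97M-V/def2-TZVP//B3LYP-D3(BJ)/def2-SVP in the gas phase, in electronic energy, between the separate, relaxed molecules of the two sides. The blind forecast of -42.0 kcal/mol for the reaction energy in electronic energy between the separate, relaxed molecules of the two sides at ωB97M-V/def2-TZVP//B3LYP-D3(BJ)/def2-SVP in the gas phase came out 20.3 kcal/mol too high.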